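Every atom keeps its bonded neighbours on both sides of the step, and start and end share a single drawing. The step, each time, is a turn around the bond from carbon to nitrogen of an N-aryl amide. Three amides of this kind appear below, each with a carbonyl carbon, a nitrogen and two further groups on that nitrogen. Coordinates and energies are those of the neural network potential OrbMol v2. Case A is `C(CC)[CH2:3][N:4]([C:1](=[O:6])[CH:2](C)C)[c:5]1oc(C2CCCCC2)cn1`. Its axis C1-N4 joins N4 to the carbonyl carbon C1, which holds O6 and, through C2, an isopropyl group. Beside the axis, N4 carries a butyl chain through C3 and an oxazole ring through C5, and that ring bears a cyclohexyl group on a carbon next to the ring oxygen. Case B is `c1(ccc(OC)c(c1)[CH2:12][N:9]([C:8]([CH2:11]F)=[O:10])[c:7]1cc(F)ccc1Oc1ccccc1)OC`. Here the carbonyl carbon C8 holds O10 and, through C11, a fluoromethyl group, and the axis C8-N9 links it to N9. N9 also carries a dimethoxybenzyl group through C12 and, through C7, a benzene ring with a fluorine substituent and with a phenoxy group on the carbon beside C7. Case C is `c1c[c:16](ccc1N(CC)CC)[N:15]([C:13](=[O:17])C)[CH2:14]c1c(-c2ccccc2)noc1C`. The axis C13-N15 belongs to an acetamide, in which C13 holds O17 and a methyl group. N15 carries, through C16, a benzene ring with a diethylamino group opposite C16, and through C14 a methylene link to an isoxazole ring, whose carbons flanking that link bear a phenyl group and a methyl group. How do the barriers of these three rotations rank? Geometry comes first, energy after it. C5 and C3 of case A trade places: C5 is on the side of O6 in the first minimum, C3 in the second minimum. C1-N4 of case A reads 1.46 Å at the transition state, against 1.39 Å in the first minimum and 1.39 Å in the second minimum. The group joined through C1-C2 of case A turns as well, and N4-C5 of case A turns as well on the way. In the first minimum C12 of case B stands on the side of O10, and in the second minimum C7 does. In the first minimum C8-N9 of case B is 1.37 Å, at the transition state 1.44 Å, in the second minimum 1.38 Å. C8-C11 of case B turns as well on the way. OrbMol v2 mimics ωB97M-V in def2-TZVPD. In the first minimum C14 of case C stands on the side of O17, and in the second minimum C16 does. C13-N15 of case C goes from 1.37 Å in the first minimum to 1.44 Å at the saddle point and to 1.37 Å in the second minimum. Gas-phase electronic energy is meant, counted from the starting minimum. The profiles give a climb of 8.9 kcal/mol to the saddle point for case A and a barrier of 13.9 kcal/mol for case B. The third profile contains a 19.7 kcal/mol barrier for case C. Each barrier comes from one starting conformer only. The end of case A lies at 0.3 kcal/mol against the start, which counts as level. Each molecule has a single located transition state here, and more may exist. The step of case B ends 1.9 kcal/mol above its start. From the lowest barrier to the highest the order is case A, case B, case C. The second minimum of case C sits 6.6 kcal/mol above the first. These molecules differ in more than the groups next to the axis.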